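A: How high is the barrier of this step?

B: Start with the drawing, the aryl bromide and its copper partner, `O=C([C@H]1CCCO1)N1CC(c2nc(-c3ccc[c:6]([Br:5])c3)no2)C1.[Cu:1]<-1(<-[NH:2](C)CC[NH]1C)[N:3]1CCCC1=[O:4]>>[Cu:1]<-1([c:6]2cccc(-c3noc(C4CN(C(=O)[C@@H]5OCCC5)C4)n3)c2)([N:3]2CCCC2=[O:4])(<-[NH:2](CC[NH]1C)C)[Br:5]`. The step is the cleavage of an aryl-halogen bond at a neutral copper complex, an oxidative addition.

A: What sits on the metal?

B: The ligands of Cu1 at the start include dimethylethylenediamine and a deprotonated pyrrolidinone. N3 belongs to the lactam ring, O4 is the carbonyl oxygen of that ring, and H2 sits on a nitrogen of the diamine. The geometries and energies rest on OrbMol v2, which is a neural network potential.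

A: And the aryl bromide?

B: Br5 sits on C6 of a benzene ring, and the oxadiazole ring at the meta position leads on through an azetidine ring to an amide bearing a tetrahydrofuran ring. At the start the two drawn molecules lie together as a single complex. The aryl halide is not yet bound to Cu1 at the start, and its approach is part of the climb. In the drawing Cu1-C6 and Cu1-Br5 form, and C6-Br5 breaks.

A: And the forecast?

B: The forecaster had the structures, the type of step, the method and a remark on the start, and no number. The forecaster saw Cu1 as an electron-rich copper centre, with the anionic N3 as the main push behind its filled orbitals, although O4 shared that charge. It judged the climb to the scarce oxidised state of copper costly, as the d-orbitals of the metal lay low. It took the C6-Br5 bond as fairly strong, with the oxadiazole withdrawing electrons only modestly and nothing hindering C6. It judged that the distant amide and ether groups played little role beyond some dispersion contact in the starting minimum. It pictured a concerted saddle point, with Cu1 attacking C6 side-on while Br5 swung towards the metal, and with separated charge finding little support in the gas phase. It reckoned that the new copper-aryl and copper-bromide bonds only partly repaid the broken bond, leaving the end uphill. It reasoned that an uphill step pointed to a late saddle point, with Cu1-C6 nearly formed and C6-Br5 clearly stretched.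

A: And the barrier itself?

B: The complex was taken as a singlet throughout. OrbMol v2 was fitted to ωB97M-V/def2-TZVPD; a small network trained at that level on similar steps corrected the electronic energies. The electronic energies hold no zero-point energy. Energies are gas-phase electronic energy, counted from the first minimum. This step has a barrier of 20.3 kcal/mol. Just one starting arrangement and conformer of the partners was followed.

A: How did the forecast do on that?

B: On the barrier the forecaster offered 27.0 kcal/mol, which is 6.7 kcal/mol too high.

A: Where does the step end?

B: The step ends 10.7 kcal/mol above its start. On the end minus the start the forecaster said 10.0 kcal/mol, which is 0.7 kcal/mol too low.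

A: What do the bonds do?

B: C6-Br5 goes from 1.90 Å through 2.26 Å at the saddle to 3.07 Å. The guess for C6-Br5 at the saddle, 2.23 Å, turned out 0.03 Å too short. Cu1-C6 moves from 2.02 Å in the transition state to 1.90 Å after the step. On Cu1-C6 in the transition structure the forecaster gave 1.97 Å, which is 0.05 Å too short. Cu1-Br5 is 2.36 Å both at the saddle point and after the step. The angle C6-Cu1-Br5 runs from 62° at the transition state to 92° after the step. Cu1-N3 is 1.98 Å in the transition state and 1.90 Å after the step.

A: And the diamine and the lactam oxygen?

B: The distance H2···O4 runs from 3.9 Å through 1.8 Å at the saddle to 2.0 Å. Just this step of the cycle was computed. At the end of this step one nitrogen of the chelating ligand is held only loosely by copper.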